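Seeing `C=CC[N+:5](=[CH2:4])[O-:7].CC(C)O[CH:9]=[CH2:1]>>C=CC[N:5]1[CH2:4][CH2:1][C@@H:9](OC(C)C)[O:7]1`, the forecaster thought of polarity. As drawn, from left to right, this step is a 1,3-dipolar cycloaddition of a nitrone to an alkene. Partner A is `C=CC[N+:5](=[CH2:4])[O-:7]`, which bears C4, N5 and O7, and partner B is `[CH2:1]=[CH:9]OC(C)C`, which bears C1 and C9.

On the left, partner A has carbon C4 double-bonded to N5, and N5 also carries O7 and an allyl group. Partner B has C1 as its terminal methylene, double-bonded to C9, and C9 carries the isopropoxy group. On the right, C4 is joined to C1, O7 is joined to C9, and N5, C4, C1, C9 and O7 make a ring of five atoms. C4-C1 and O7-C9 are the two new bonds. The C4-N5 double bond drops to a single bond, and the C1-C9 double bond drops to a single bond.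

The forecaster reasoned that the highest-lying orbital of partner B would be concentrated on C1. It reasoned that the electrophilic carbon C4 would pair with C1 there. The forecaster expected C4-C1 to be the more advanced of the two new bonds at the saddle point. It reasoned that O7-C9 would lag clearly behind at a carbon that could carry electron deficiency through the neighbouring oxygen lone pair. Both distances should stay well beyond their values in the product, so the transition state should lie early. The forecaster judged the ring closure to be exothermic, with two pi systems turning into two sigma bonds. It reasoned that the climb from the complex of the partners would include a little complex stabilization to overcome.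

The optimised saddle point has a single imaginary frequency of 414i cm-1. The new carbon-carbon bond shows a C4-C1 distance of 2.15 Å at the transition state. The forecast of 2.20 Å for C4-C1 was 0.05 Å too long, which counts as a hit. On the oxygen side, the calculation has an O7-C9 distance of 2.24 Å. The forecast of 2.42 Å for O7-C9 was 0.18 Å too long. The ring ends up with a C4-C1 distance of 1.54 Å at the product end of the path and an O7-C9 distance of 1.43 Å.

How far have the bonds come? The charges are IAO charges and the bond orders are of Wiberg's kind, in the IAO basis, at B3LYP-D3(BJ)/def2-SVP. The saddle point carries a C4-C1 bond order of 0.41 at the transition state and an O7-C9 bond order of 0.28. Among the older bonds, the calculation finds a C4-N5 bond order of 1.37, a C1-C9 bond order of 1.48 and an N5-O7 bond order of 1.19. C4-C1 has made 41% of its change in bond order, and O7-C9 has made 29% of its change in bond order. On average the two forming bonds stand at 35% of their change in bond order. The blind forecast that the transition state would be early holds: the saddle point is early. Along the path the bonds change in one stage. Partner A has taken up 0.07 e of charge at the transition state, and partner B has given up 0.07 e of charge at the transition state. Looking at the orbitals of the two partners, the gap from the HOMO of partner A to the LUMO of partner B at B3LYP-D3(BJ)/def2-SVP, 6.9 eV, is larger than the gap from the HOMO of partner B to the LUMO of partner A at B3LYP-D3(BJ)/def2-SVP, 5.4 eV.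

On to the cost: the level is ωB97M-V/def2-TZVP//B3LYP-D3(BJ)/def2-SVP in the gas phase, the energies are given in electronic energy and a barrier is counted from the complex of the two partners, unless something else is named. Bending partner A into its saddle-point shape takes an electronic distortion energy of partner A of 15.1 kcal/mol at B3LYP-D3(BJ)/def2-SVP in the gas phase. Partner B needs an electronic distortion energy of partner B of 8.8 kcal/mol at B3LYP-D3(BJ)/def2-SVP in the gas phase. Once bent, the two meet with an electronic interaction energy of -19.5 kcal/mol between the two distorted partners at the transition state at B3LYP-D3(BJ)/def2-SVP in the gas phase. The step as a whole comes with a -34.4 kcal/mol reaction energy in electronic energy between the minima at the two ends of the path at ωB97M-V/def2-TZVP//B3LYP-D3(BJ)/def2-SVP in the gas phase.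

Now the height of the climb. Keeping the structures of the saddle point and of the minima on both sides as B3LYP-D3(BJ)/def2-SVP gave them, the barrier in electronic energy above the complex of the two partners in the gas phase is 13.6 kcal/mol at B3LYP-D3(BJ)/def2-SVP, 14.5 kcal/mol at B3LYP/6-31G(d), 14.8 kcal/mol at M06-2X/6-31G(d), 16.8 kcal/mol at ωB97X-D/6-311+G(d,p) and 16.7 kcal/mol at ωB97M-V/def2-TZVP. The blind forecast of 13.0 kcal/mol for the barrier in electronic energy above the complex of the two partners at ωB97M-V/def2-TZVP//B3LYP-D3(BJ)/def2-SVP in the gas phase was 3.7 kcal/mol too low.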